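`c1(N)c(cccc1)[C:2](C)([C:1](=[O:3])[NH:4][c:6]1ccc(c[cH:7]1)OC)C`

Look first at C1-N4, the bond that joins the carbonyl carbon to the amide nitrogen. Here is the whole molecule: `c1(N)c(cccc1)[C:2](C)([C:1](=[O:3])[NH:4][c:6]1ccc(c[cH:7]1)OC)C`. The motion is a turn around the bond from carbon to nitrogen in an N-aryl amide. At the carbon end of that bond sit O3, the carbonyl oxygen, and C2, a fully substituted carbon. C2 carries a pair of methyl groups and a benzene ring, and that ring has an amino group on the carbon next to the point of attachment. At the nitrogen end sit H4 and C6. C6 belongs to a second benzene ring, with C7 as a ring neighbour and a methoxy group on the ring carbon opposite the nitrogen. Behind the energies and geometries stands OrbMol v2, a neural network potential. No bond is made or broken along this path, and start and end are drawn alike, which leaves every open matter in the drawing one of shape.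

Which group faces O3 at each end of the motion? Where do those groups sit midway? Does the axis keep its length through the turn, and does the nitrogen keep its shape? What happens to the carbonyl and to its link with C2? Does the methoxyphenyl ring stay put or swing as well? And what does the trip cost?

Take the carbonyl as the reference plane for all of this. C6 and H4 trade places: C6 is on the side of O3 in the form it leaves, H4 in the form it reaches. The torsion angle O3-C1-N4-H4 reads 68° at the saddle point, against about -175° in the form it leaves and about 0° in the form it reaches. The dihedral angle O3-C1-N4-C6 goes from about -5° in the form it leaves to -53° in the transition state and to about -165° in the form it reaches. At the saddle point C6 and H4 straddle the carbonyl plane and lean toward O3.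

Now to the axis and the atoms on it. C1-N4 is 1.36 Å in the form it leaves, 1.45 Å in the transition state and 1.37 Å in the form it reaches. The angle sum at N4 reads about 330° in the transition structure, against 359° in the form it leaves and 358° in the form it reaches. The potential aims to copy ωB97M-V/def2-TZVPD. At the transition state C1-O3 is 1.20 Å; it is 1.22 Å in the form it leaves and 1.22 Å in the form it reaches. C1-C2 moves from 1.54 Å in the form it leaves to 1.53 Å in the transition structure and to 1.54 Å in the form it reaches.

The aryl ring on nitrogen comes next. C6-N4 turns as well on the way: the twist about C6-N4 (zero when flat) moves from about 10° through about 85° at the saddle point to about 80°.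

Barriers count from the starting form, as gas-phase electronic energy. The path passes over a saddle point 17.4 kcal/mol above the start. The barrier belongs to a single starting conformer. The end lies 3.0 kcal/mol above the start, leaving 14.4 kcal/mol for the reverse step. Only one of the two ways over the top was computed.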